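`CO[C:3]1=[C:1](C=O)[C@H:4]2CC[C@@H:9]1[C:7]2=[O:5]>>CO[C:3]1=[CH:9]CC[CH:4]=[C:1]1C=O.[C-:7]#[O+:5]`

`CO[C:3]1=[C:1](C2OCCO2)[C@H:4]2CC[C@@H:9]1[C:7]2=[O:5]>>CO[C:3]1=[CH:9]CC[CH:4]=[C:1]1C1OCCO1.[C-:7]#[O+:5]`

One class holds both reactions shown: taken from left to right as drawn, either one is a cheletropic loss of carbon monoxide from a cyclic ketone to a diene.

One group separates the two structures: the group on C1 is a formyl group in the formyl member and a 1,3-dioxolan-2-yl group in the 1,3-dioxolan-2-yl member. The left-hand side of each reaction is one molecule, a bicyclic ketone with a six-membered carbocycle spanned by a carbonyl bridge. The bridge carbon C7 bears O5 and joins C4 to C9. The right-hand side holds two molecules: carbon monoxide, made up of C7 and O5, and a six-membered ring with no bridge, a diene. In both members, C4-C7 and C9-C7 break. C4-C1 and C3-C9 are single bonds on the left-hand side and double bonds on the right-hand side, and C1-C3 is a double bond on the left-hand side and a single bond on the right-hand side. C7-O5, a double bond in the ketone, is the triple bond of carbon monoxide on the right-hand side. The changed group stands on C1 on each side, and C1 is itself an atom whose bonds change. On the left-hand side, C1 is one end of the C1-C3 double bond and is bonded to C4, one of the two atoms that hold C7. On the right-hand side, C1 is one end of the C4-C1 double bond and is bonded to C3, which separates it from C9.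

Only the kind of energy changes; level and medium stay B3LYP-D3(BJ)/def2-SVP and the gas phase; a reaction energy is, for both members, the difference between the separate, relaxed molecules of the two sides, left-hand side subtracted from right-hand side; the structures of reactants and products were optimised once, at B3LYP-D3(BJ)/def2-SVP, and their harmonic frequencies come from that level too; lower means more negative or less positive, and a lower member is named only where the two differ by more than 1.0 kcal/mol; free energy is meant at 298.15 K, with each molecule as an ideal gas at 1 atm; one molecule ends as two in both reactions: translation and rotation are gained at the cost of vibration, a gain of entropy that the free energy counts and the electronic energy does not.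

In electronic energy the formyl member shows a reaction energy of 12.8 kcal/mol, the 1,3-dioxolan-2-yl member one of 9.1 kcal/mol; the two differ by 3.7 kcal/mol, with the 1,3-dioxolan-2-yl member the lower.

For the reaction energy in free energy the calculation returns -2.1 kcal/mol for the formyl member and -4.6 kcal/mol for the 1,3-dioxolan-2-yl member: a difference of 2.5 kcal/mol, and the 1,3-dioxolan-2-yl member lies lower.

Subtracting the formyl member's reaction energy from the 1,3-dioxolan-2-yl member's gives the energy of a formal exchange: the 1,3-dioxolan-2-yl member's reaction forwards, the formyl member's backwards.

Between electronic energy and free energy the shifts in reaction energy are -14.9 kcal/mol for the formyl member, -13.7 kcal/mol for the 1,3-dioxolan-2-yl member; that takes the difference from -3.7 kcal/mol to -2.5 kcal/mol: a change of 1.2 kcal/mol.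

The count for this class covers 320 pairs built from 264 reactions: the median shift of a reaction energy is 14.8 kcal/mol in size, the median change of a difference 0.3 kcal/mol; eight in ten differences change by 0.7 kcal/mol or less; of 192 pairs with a lower member in electronic energy, that member is still the lower in free energy in 163, the other one in none, and the call is too close in 29; this pair is part of that count.

If the pair is a new one of this class, the difference in electronic energy serves as the estimate in free energy, to within 0.7 kcal/mol eight times out of ten; in 163 of the 192 ranked pairs the lower member stays the same; single reaction energies are shifted at least twice as much, 14.8 kcal/mol against 0.3 kcal/mol in the median; the accuracy of the harmonic treatment is not what these counts test.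

The rule, applied to this pair, misses by 1.2 kcal/mol, outside the 0.7 kcal/mol allowed; the ranking is the same both times: the 1,3-dioxolan-2-yl member lies lower in electronic energy and in free energy.

How often such an estimate holds was counted on some computed cases of the class; for further cases it may hold less often.

The electronic reaction energies are better taken from ωB97M-V/def2-TZVP, which on the same geometries gives +7.5 kcal/mol for the formyl member and +5.7 kcal/mol for the 1,3-dioxolan-2-yl member. In free energy, by the same corrections as above, they become -7.4 kcal/mol for the formyl member and -8.0 kcal/mol for the 1,3-dioxolan-2-yl member, so there the two reaction energies are too close to rank.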